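`Cl[B:3](Cl)[CH2:6]/[CH:5]=[CH:4]/Oc1ccccc1>>Cl[B:3](Cl)[C@@H:4](Oc1ccccc1)[CH:5]=[CH2:6]`

`N#CC/[CH:4]=[CH:5]/[CH2:6][B:3](Cl)Cl>>N#CC[C@H:4]([CH:5]=[CH2:6])[B:3](Cl)Cl`

One class holds both reactions shown: taken from left to right as drawn, either one is a 1,3-borotropic shift of an allylboron compound.

Both reactions share one boron atom, B3, with its two chlorine atoms, and one chain of three carbon atoms, C4, C5 and C6. On the left-hand side of the phenoxy member and of the cyanomethyl member, B3 stands on the methylene carbon C6, and C4 and C5 are the two alkene carbons. The right-hand side of each is an isomer of its left-hand side, in which B3 stands on C4, and C5 and C6 make up a vinyl group with a terminal methylene carbon. The right-hand side has the new bond B3-C4, and B3-C6 is lost. C5-C4 drops to a single bond, and C6-C5 rises to a double bond. The one group changed is the substituent on C4: a phenoxy group, bonded through its oxygen atom, in the phenoxy member, and a cyanomethyl group, bonded through its methylene carbon, in the cyanomethyl member. On both sides this group stands directly on C4, an atom whose bonds change, and next to C5. The phenyl ring and the cyano group are each separated from C4 by one atom.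

Either member's reaction energy is a difference between the reactant and the product, each at its lowest located minimum: right-hand side less left-hand side; a difference of 1.0 kcal/mol or less is too close to call; above that, the lower reaction energy is the more negative or less positive one; what is compared throughout is the reaction energy at B3LYP-D3(BJ)/def2-SVP in the gas phase; reactants and products keep the structures optimised at B3LYP-D3(BJ)/def2-SVP, where their harmonic frequencies are computed as well; free energy is meant at 298.15 K, with each molecule as an ideal gas at 1 atm.

The phenoxy member has a reaction energy of 5.8 kcal/mol in electronic energy, the cyanomethyl member one of 1.7 kcal/mol; the two differ by 4.1 kcal/mol, with the cyanomethyl member the lower.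

The phenoxy member's reaction energy in free energy amounts to 6.3 kcal/mol, the cyanomethyl member's to 2.8 kcal/mol, so that the cyanomethyl member lies 3.5 kcal/mol lower.

The cyanomethyl member's reaction energy less the phenoxy member's equals the energy of an exchange on paper, in which the cyanomethyl member's reaction runs forwards and the phenoxy member's backwards.

From electronic energy to free energy, +0.5 kcal/mol is the shift of the phenoxy member's reaction energy and +1.1 kcal/mol that of the cyanomethyl member's; with its sign, the difference is -4.1 kcal/mol before and -3.5 kcal/mol after the change, 0.6 kcal/mol apart.

For 128 counted pairs from 93 reactions of the class, this change of the kind of energy shifts a reaction energy by 0.7 kcal/mol and the difference within a pair by 1.3 kcal/mol, median sizes; in eight pairs out of ten the difference changes by at most 2.0 kcal/mol; of 103 pairs with a lower member in electronic energy, that member is still the lower in free energy in 96, the other one in none, and the call is too close in 7; the pairs counted for the class include this pair.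

On a further pair from this class, the difference in electronic energy serves as the estimate in free energy, to within 2.0 kcal/mol eight times out of ten; in 96 of the 103 ranked pairs the lower member stays the same; single reaction energies are shifted no more than differences in this class: 0.7 kcal/mol against 1.3 kcal/mol in the median; the counts compare one setting with the other and give no verdict on the harmonic treatment.

Carried over unchanged, this pair's difference would be off by 0.6 kcal/mol, within the 2.0 kcal/mol allowed; the ranking is the same both times: the cyanomethyl member lies lower in electronic energy and in free energy.

How often such an estimate holds was counted on some computed cases of the class; for further cases it may hold less often.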